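`C[C:1]#[N+:7][O-:6].O=C1CCC[CH:2]=[C:8]1Cl`

The bonds change in a ring of five atoms at the transition state: C1, N7 and O6 come from `C[C:1]#[N+:7][O-:6]`, C2 and C8 from `O=C1CCC[CH:2]=[C:8]1Cl`. Two bonds form, C1-C8 and O6-C2. C8 carries the chlorine and stands next to the carbonyl carbon; C2 carries a hydrogen. With these two bonds closed, C1-N7 drops to a double bond, C8-C2 drops to a single bond, and the result is `CC1=NO[C@H]2CCCC(=O)[C@@]12Cl`.

How high is the saddle point of this step? The question has several correct answers, and each one depends on the kind of energy that is quoted. A convention comes before any of them: unless something else is named, an energy here is an electronic energy at ωB97M-V/def2-TZVP on geometries from B3LYP-D3(BJ)/def2-SVP in the gas phase, and a barrier is counted from the separated molecules.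

What does the bare electronic energy say? For this ring closure the calculation finds a 9.4 kcal/mol barrier in electronic energy above the separated molecules at ωB97M-V/def2-TZVP//B3LYP-D3(BJ)/def2-SVP in the gas phase.

What happens once the zero-point energy is included? The answer is a 10.2 kcal/mol barrier in electronic energy with zero-point energy above the separated molecules at ωB97M-V/def2-TZVP//B3LYP-D3(BJ)/def2-SVP in the gas phase. As for the size of this step, going from electronic energy to electronic energy with zero-point energy at B3LYP-D3(BJ)/def2-SVP in the gas phase moves the barrier, counted from the separated molecules, by 0.8 kcal/mol, which counts as about the same.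

And the enthalpy? Here the computed value is a 9.6 kcal/mol barrier in enthalpy above the separated molecules at ωB97M-V/def2-TZVP//B3LYP-D3(BJ)/def2-SVP in the gas phase.

The next kind of energy needs a word of explanation. The free energy of activation is the difference in free energy between the transition state and the chosen starting point, and it is the quantity that enters the rate constant in transition state theory.

Going from electronic energy to free energy (harmonic, 1 atm) at B3LYP-D3(BJ)/def2-SVP in the gas phase raises the barrier, counted from the separated molecules, by 12.4 kcal/mol. The saddle point then stands as a 21.7 kcal/mol barrier in free energy (harmonic, 1 atm) above the separated molecules at ωB97M-V/def2-TZVP//B3LYP-D3(BJ)/def2-SVP in the gas phase.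

Does the treatment of the low modes matter? With that treatment changed, the same saddle point has a 22.5 kcal/mol barrier in free energy (low modes after Grimme, 1 atm) above the separated molecules at ωB97M-V/def2-TZVP//B3LYP-D3(BJ)/def2-SVP in the gas phase.

What does the standard state do? With harmonic frequencies and the other standard state, the step shows a 19.8 kcal/mol barrier in free energy (harmonic, 1 M) above the separated molecules at ωB97M-V/def2-TZVP//B3LYP-D3(BJ)/def2-SVP in the gas phase. With both changes made at once, the result is a 20.6 kcal/mol barrier in free energy (low modes after Grimme, 1 M) above the separated molecules at ωB97M-V/def2-TZVP//B3LYP-D3(BJ)/def2-SVP in the gas phase.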